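`COC(OC)[C:2](=[CH2:7])[CH2:9][Se@@:4](C)=[O:6]`

C2 is the centre of the allyl unit: it carries the dimethoxymethyl group, a double bond to the methylene end C7 and a single bond to the methylene C9. C9 is bonded to Se4, and Se4 carries a methyl group and the oxygen O6. The step as drawn: `COC(OC)[C:2](=[CH2:7])[CH2:9][Se@@:4](C)=[O:6]>>COC(OC)[C:2]([CH2:7][O:6][Se:4]C)=[CH2:9]`.

As drawn, from left to right, this step is a [2,3]-sigmatropic rearrangement of an allylic sulfoxide or selenoxide (the Mislow-Evans type).

The C7-O6 bond forms and the C9-Se4 bond breaks. C2-C9 rises to a double bond, C7-C2 drops to a single bond, and Se4-O6 drops to a single bond. At the transition state the reacting atoms form a ring of five atoms.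

From the structures one would expect the bonds to change together in one cyclic array, with no charged intermediate needed. The forecaster reasoned that the negatively charged oxygen should be a good internal nucleophile toward C7. It thought the C9-Se4 bond should be long and weak. The dimethoxymethyl group on C2 should neither help nor hinder much. All of these features were expected to ease the climb. For the energy of the whole step, the forecaster argued that the strong new carbon-oxygen bond should be the decisive gain. It assumed that the selenoxide would start high in energy, and it expected a clearly downhill step. The alkene would keep two substituents on one carbon on both sides, and that should bring no gain or loss.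

Now the height of the climb. Energies are given in electronic energy at ωB97M-V/def2-TZVP//B3LYP-D3(BJ)/def2-SVP in the gas phase, unless something else is named, and a barrier is counted from the reactant at its lowest located minimum. The calculation finds a 19.6 kcal/mol barrier in electronic energy above the reactant at its lowest located minimum at ωB97M-V/def2-TZVP//B3LYP-D3(BJ)/def2-SVP in the gas phase. The blind forecast of 12.0 kcal/mol for the barrier in electronic energy above the reactant at its lowest located minimum at ωB97M-V/def2-TZVP//B3LYP-D3(BJ)/def2-SVP in the gas phase lies 7.6 kcal/mol under the calculated value.

The minimum at the reactant end of the path is a starting point of its own, and counting from there yields a 19.6 kcal/mol barrier in electronic energy above the minimum at the reactant end of the path at ωB97M-V/def2-TZVP//B3LYP-D3(BJ)/def2-SVP in the gas phase.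

Next, the level of theory. Keeping the structures of the saddle point and of the minima on both sides as B3LYP-D3(BJ)/def2-SVP gave them, the barrier in electronic energy above the reactant at its lowest located minimum in the gas phase is 13.3 kcal/mol at B3LYP-D3(BJ)/def2-SVP, 15.8 kcal/mol at PBE0-D3(BJ)/def2-SVP, 19.2 kcal/mol at ωB97X-D/def2-SVP, 20.4 kcal/mol at ωB97X-D/def2-TZVP and 19.6 kcal/mol at ωB97M-V/def2-TZVP. Set against B3LYP-D3(BJ)/def2-SVP, PBE0-D3(BJ)/def2-SVP//B3LYP-D3(BJ)/def2-SVP raises the barrier, counted from the reactant at its lowest located minimum, by 2.5 kcal/mol, both in electronic energy in the gas phase. Moving along the row, set against B3LYP-D3(BJ)/def2-SVP, ωB97X-D/def2-SVP//B3LYP-D3(BJ)/def2-SVP raises the barrier, counted from the reactant at its lowest located minimum, by 5.9 kcal/mol, both in electronic energy in the gas phase. Staying with that functional, set against B3LYP-D3(BJ)/def2-SVP, ωB97X-D/def2-TZVP//B3LYP-D3(BJ)/def2-SVP raises the barrier, counted from the reactant at its lowest located minimum, by 7.1 kcal/mol, both in electronic energy in the gas phase.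

Solvent comes last. Going from the gas phase to a conductor-like polarizable continuum model of acetonitrile at B3LYP-D3(BJ)/def2-SVP, in electronic energy, moves the barrier, counted from the reactant at its lowest located minimum, by 0.9 kcal/mol, which counts as about the same. With the second model of that solvent, going from the gas phase to the SMD (solvation model based on density) continuum model of acetonitrile at B3LYP-D3(BJ)/def2-SVP, in electronic energy, moves the barrier, counted from the reactant at its lowest located minimum, by 0.9 kcal/mol, which counts as about the same. Toluene comes next: going from the gas phase to a conductor-like polarizable continuum model of toluene at B3LYP-D3(BJ)/def2-SVP, in electronic energy, moves the barrier, counted from the reactant at its lowest located minimum, by 0.4 kcal/mol, which counts as about the same. Its second model closes the series: going from the gas phase to the SMD (solvation model based on density) continuum model of toluene at B3LYP-D3(BJ)/def2-SVP, in electronic energy, moves the barrier, counted from the reactant at its lowest located minimum, by 0.2 kcal/mol, which counts as about the same.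

Now where the step leads. The step ends at a -12.1 kcal/mol reaction energy in electronic energy between the minima at the two ends of the path at ωB97M-V/def2-TZVP//B3LYP-D3(BJ)/def2-SVP in the gas phase. The geometry's own level has a -14.4 kcal/mol reaction energy in electronic energy between the minima at the two ends of the path at B3LYP-D3(BJ)/def2-SVP in the gas phase. The separate molecules show a -12.3 kcal/mol reaction energy in electronic energy between the separate, relaxed molecules of the two sides at ωB97M-V/def2-TZVP//B3LYP-D3(BJ)/def2-SVP in the gas phase. The blind forecast of -12.0 kcal/mol for the reaction energy in electronic energy between the separate, relaxed molecules of the two sides at ωB97M-V/def2-TZVP//B3LYP-D3(BJ)/def2-SVP in the gas phase lies 0.3 kcal/mol over the calculated value and counts as a hit.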